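Bonds to make and break in `CS[C:6](=[S:9])[O:4][C@@H:5](C)[CH2:2]CCOC(C)=O>>CS[C:6]([SH:9])=[O:4].CC(=O)OCC/[CH:2]=[CH:5]/C`: H2-S9 forms, while H2-C2 and C5-O4 break. Reading the drawing: C6 carries a methylthio group, double-bonded S9 and O4; O4 links it to C5, which bears a methyl group and C2; C2 holds H2 and a chain ending in an acetate ester. H2 passes from C2 to S9. C2-C5 rises to a double bond, O4-C6 rises to a double bond, and C6-S9 drops to a single bond. The products are two separate molecules.

As drawn, from left to right, this step is a Chugaev elimination.

At the saddle point the reacting atoms form a ring of six atoms. That saddle point and the minima on both sides were optimised at B3LYP-D3(BJ)/def2-SVP in the gas phase; every other level is a single point on those geometries. How high is the barrier at the geometry's own level, what is the reaction energy there, and how far does each other level shift the barrier?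

The setting, unless another is named: electronic energy, B3LYP-D3(BJ)/def2-SVP, the gas phase, with a barrier measured from the reactant at its lowest located minimum. The calculation gives a 34.6 kcal/mol barrier in electronic energy above the reactant at its lowest located minimum at B3LYP-D3(BJ)/def2-SVP in the gas phase. Against that stands a reaction energy of 18.4 kcal/mol in electronic energy between the separate, relaxed molecules of the two sides at B3LYP-D3(BJ)/def2-SVP in the gas phase.

Now the basis set, with the functional of B3LYP-D3(BJ)/def2-SVP kept. With one basis set swapped in, the step has a 34.9 kcal/mol barrier in electronic energy above the reactant at its lowest located minimum at B3LYP-D3(BJ)/6-31G(d)//B3LYP-D3(BJ)/def2-SVP in the gas phase. Its energy balance is a reaction energy of 20.7 kcal/mol in electronic energy between the separate, relaxed molecules of the two sides at B3LYP-D3(BJ)/6-31G(d)//B3LYP-D3(BJ)/def2-SVP in the gas phase. Set against B3LYP-D3(BJ)/def2-SVP, B3LYP-D3(BJ)/6-31G(d)//B3LYP-D3(BJ)/def2-SVP moves the barrier, counted from the reactant at its lowest located minimum, by 0.3 kcal/mol: the two values count as about the same; both barriers are in electronic energy in the gas phase.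

The next basis set yields a 32.0 kcal/mol barrier in electronic energy above the reactant at its lowest located minimum at B3LYP-D3(BJ)/def2-TZVP//B3LYP-D3(BJ)/def2-SVP in the gas phase. For the same step the balance is a reaction energy of 11.4 kcal/mol in electronic energy between the separate, relaxed molecules of the two sides at B3LYP-D3(BJ)/def2-TZVP//B3LYP-D3(BJ)/def2-SVP in the gas phase. Set against B3LYP-D3(BJ)/def2-SVP, B3LYP-D3(BJ)/def2-TZVP//B3LYP-D3(BJ)/def2-SVP lowers the barrier, counted from the reactant at its lowest located minimum, by 2.6 kcal/mol; both barriers are in electronic energy in the gas phase.

Then two other functionals, each in the basis set of that last level. One of them yields a 35.2 kcal/mol barrier in electronic energy above the reactant at its lowest located minimum at PBE0-D3(BJ)/def2-TZVP//B3LYP-D3(BJ)/def2-SVP in the gas phase. Its balance of the two sides is a reaction energy of 15.8 kcal/mol in electronic energy between the separate, relaxed molecules of the two sides at PBE0-D3(BJ)/def2-TZVP//B3LYP-D3(BJ)/def2-SVP in the gas phase. Set against B3LYP-D3(BJ)/def2-SVP, PBE0-D3(BJ)/def2-TZVP//B3LYP-D3(BJ)/def2-SVP moves the barrier, counted from the reactant at its lowest located minimum, by 0.6 kcal/mol: the two values count as about the same; both barriers are in electronic energy in the gas phase.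

The remaining one has a 37.3 kcal/mol barrier in electronic energy above the reactant at its lowest located minimum at ωB97X-D/def2-TZVP//B3LYP-D3(BJ)/def2-SVP in the gas phase. Beside it stands a reaction energy of 12.6 kcal/mol in electronic energy between the separate, relaxed molecules of the two sides at ωB97X-D/def2-TZVP//B3LYP-D3(BJ)/def2-SVP in the gas phase. Set against B3LYP-D3(BJ)/def2-SVP, ωB97X-D/def2-TZVP//B3LYP-D3(BJ)/def2-SVP raises the barrier, counted from the reactant at its lowest located minimum, by 2.7 kcal/mol; both barriers are in electronic energy in the gas phase.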